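What can be trusted before any energy is asked for? Only the drawing: `C[C:4]([O:5][C@@H:6](c1ccc(C#N)cc1)[CH:9]=[CH2:8])=[CH2:2]>>C[C:4](=[O:5])[CH2:2][CH2:8]/[CH:9]=[CH:6]/c1ccc(C#N)cc1` In the reactant, C6 carries a hydrogen, the benzene ring with the cyano group, the oxygen O5 and the vinyl carbon C9. C8 is the methylene end of that vinyl group. On the far side of O5 stands C4, which bears a methyl group and the methylene end C2. Comparing the two sides tells which bonds have to change. C2-C8 forms, joining the two methylene ends, and O5-C6 breaks. C4-O5 rises to a double bond, and so does C6-C9. C2-C4 drops to a single bond, and so does C9-C8. The product is a ketone, and the benzene ring now stands on a carbon-carbon double bond.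

As drawn, from left to right, this step is a Claisen-type [3,3]-sigmatropic rearrangement of an allyl vinyl or allyl aryl ether, sulfide or amine. At the saddle point the reacting atoms form a ring of six atoms, in a chair shape. That saddle point and the minima on both sides were optimised at B3LYP-D3(BJ)/def2-SVP, and every other level here is a single point on those geometries.

What remains open is how high the barrier is, and how much that number depends on the level named beside it. Here the level is B3LYP-D3(BJ)/def2-SVP in the gas phase, energies are told in electronic energy and a barrier is measured from the reactant at its lowest located minimum, save where something else is named. What has to be known first is the effect of going to B3LYP/6-31G(d). From B3LYP-D3(BJ)/def2-SVP to B3LYP/6-31G(d)//B3LYP-D3(BJ)/def2-SVP the barrier, counted from the reactant at its lowest located minimum, moves by 0.6 kcal/mol: the two values count as about the same; both barriers are in electronic energy in the gas phase. The names of B3LYP-D3(BJ)/def2-SVP and B3LYP/def2-SVP differ by the dispersion term alone, so what does that term do? At B3LYP-D3(BJ)/def2-SVP, in electronic energy, the D3(BJ) dispersion term lowers the barrier, counted from the reactant at its lowest located minimum, by 1.2 kcal/mol. Only now do the barriers themselves have a context. The barrier in electronic energy above the reactant at its lowest located minimum in the gas phase, always with the saddle point and the minima on both sides as optimised at B3LYP-D3(BJ)/def2-SVP, comes to 24.0 kcal/mol at B3LYP-D3(BJ)/def2-SVP, 23.4 kcal/mol at B3LYP/6-31G(d) and 25.2 kcal/mol at B3LYP/def2-SVP.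

A sceptic also asks about the far end of the path: where does the product lie relative to the reactant? The calculation yields a -24.1 kcal/mol reaction energy between the reactant and the product, each at its lowest located minimum, in electronic energy at B3LYP-D3(BJ)/def2-SVP in the gas phase. Next comes a -27.3 kcal/mol reaction energy between the reactant and the product, each at its lowest located minimum, in electronic energy at B3LYP/6-31G(d)//B3LYP-D3(BJ)/def2-SVP in the gas phase. The third value is a -26.3 kcal/mol reaction energy between the reactant and the product, each at its lowest located minimum, in electronic energy at B3LYP/def2-SVP//B3LYP-D3(BJ)/def2-SVP in the gas phase.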